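The (methoxycarbonyl)methyl member: `CC(=O)[C:5](C)=[N+:6]=[N-:9].COC(=O)C[C:8]#[CH:3]>>COC(=O)C[C:8]1=[CH:3][N:9]=[N:6][C@:5]1(C)C(C)=O`. The 4-pyridyl member: `CC(=O)[C:5](C)=[N+:6]=[N-:9].c1cc([C:8]#[CH:3])ccn1>>CC(=O)[C@@:5]1(C)[N:6]=[N:9][CH:3]=[C:8]1c1ccncc1`. The pair shown is made of two reactions of a single class: from left to right as drawn, a 1,3-dipolar cycloaddition of a diazo compound to an alkyne each time.

One group separates the two members: the group on C8. In the (methoxycarbonyl)methyl member it is a methylene carrying a methyl ester; in the 4-pyridyl member it is a pyridine ring attached through the ring carbon opposite the ring nitrogen. On the left-hand side of each reaction stand two molecules. One is the diazo compound, whose diazo unit is C5, N6 and N9, with a methyl group and an acetyl group on C5; N6 bears a positive formal charge and N9 a negative one. The other is a terminal alkyne, with its triple bond between C8 and C3 and a hydrogen on C3. On the right-hand side of each reaction stands one neutral molecule, with a five-membered ring of C5, N6, N9, C3 and C8. Two bonds are new on that side: C5-C8 forms and N9-C3 forms. C5-N6 drops to a single bond, and C8-C3 drops to a double bond. The formal charges on N6 and N9 are gone. The varied group sits directly on an atom whose bonds change: on the left-hand side on C8 at one end of the triple bond, on the right-hand side on the ring atom C8, bonded to C5 and C3.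

A difference of 1.0 kcal/mol or less is too close to call; above that, the lower reaction energy is the more negative or less positive one; neither the kind of energy nor the level changes: each number is an electronic reaction energy at B3LYP-D3(BJ)/def2-SVP; either member's reaction energy is a difference between the separate, relaxed molecules of the two sides: right-hand side less left-hand side; reactants and products keep their gas-phase structures, and the solvent model is applied to these in a single-point calculation. In the gas phase the reaction energy of the (methoxycarbonyl)methyl member is -50.5 kcal/mol and that of the 4-pyridyl member -47.4 kcal/mol: a difference of 3.1 kcal/mol, and the (methoxycarbonyl)methyl member lies lower. For the reaction energy in a conductor-like polarizable continuum model of acetonitrile the calculation returns -48.0 kcal/mol for the (methoxycarbonyl)methyl member and -46.8 kcal/mol for the 4-pyridyl member: a difference of 1.2 kcal/mol, and the (methoxycarbonyl)methyl member lies lower. On paper, the 4-pyridyl member's reaction forwards and the (methoxycarbonyl)methyl member's backwards add up to an exchange, whose energy is the 4-pyridyl member's reaction energy less the (methoxycarbonyl)methyl member's. From the gas phase to the conductor-like model of acetonitrile, +2.5 kcal/mol is the shift of the (methoxycarbonyl)methyl member's reaction energy and +0.6 kcal/mol that of the 4-pyridyl member's: the difference goes from +3.1 kcal/mol to +1.2 kcal/mol, a change of 1.9 kcal/mol. For 329 pairs from 315 reactions of the class, a reaction energy shifts by 1.0 kcal/mol in the median, a difference by 0.6 kcal/mol (sizes only); eight in ten differences change by 1.6 kcal/mol at most; for the 261 pairs that can be ranked in the gas phase, the ranking in the conductor-like model of acetonitrile is the same in 227, reversed in none and too close to call in 34; this pair was itself counted. For a pair of the class that was not counted, no correction is applied: the difference in the gas phase is taken over in the conductor-like model of acetonitrile, and eight times out of ten that misses by 1.6 kcal/mol or less; in 227 of the 261 ranked pairs the lower member stays the same; single reaction energies are shifted more, but less than twice as much: 1.0 kcal/mol against 0.6 kcal/mol in the median; the 1.6 kcal/mol reflects how the differences scatter, not how accurate the continuum model is. This pair's own difference changes by 1.9 kcal/mol between the two settings, outside the rule's 1.6 kcal/mol; the ranking is the same both times: the (methoxycarbonyl)methyl member lies lower in the gas phase and in the conductor-like model of acetonitrile.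

How often such an estimate holds was counted on some computed cases of the class; for further cases it may hold less often.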